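`CC[C:8]#[N+:7][O-:2].CN(C)/[CH:9]=[CH:5]/C#N`

Two bonds have to be made, C8-C5 and O2-C9, in this reaction: `CC[C:8]#[N+:7][O-:2].CN(C)/[CH:9]=[CH:5]/C#N>>CC[C:8]1=[N:7][O:2][C@H:9](N(C)C)[C@H:5]1C#N`. The step drawn here, read from left to right, is a 1,3-dipolar cycloaddition of a nitrile oxide to an alkene.

What has to be broken? No bond breaks outright. C8-N7 drops from a triple to a double bond, and C5-C9 drops to a single bond.

What does the nitrile oxide bring? Its three reacting atoms run in the chain C8, N7, O2. C8 carries an ethyl group and has a triple bond to N7. N7 bears the positive formal charge and has a single bond to O2, which bears the negative formal charge.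

What does the alkene bring? C9 and C5 are the two carbons of its double bond, and each carries one hydrogen. C9 also bears the dimethylamino group, attached through its nitrogen, and C5 bears the cyano group. These two groups stand trans across the double bond.

Which end meets which? C8, the carbon of the nitrile oxide, pairs with C5, the carbon with the cyano group. O2 pairs with C9, the carbon with the dimethylamino group. At the saddle point the reacting atoms C8, N7, O2, C9 and C5 form a ring of five atoms.

What is new in the product? It is a neutral molecule with a ring of five atoms, closed by the new bonds C8-C5 and O2-C9. C9 now bears O2, and C5 now bears C8, and both carbons are drawn as stereocentres.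

Gas phase, electronic energies, barriers from the separated molecules; the geometries come from B3LYP-D3(BJ)/def2-SVP. +3.9 kcal/mol: by so much this step's barrier moves from B3LYP-D3(BJ)/def2-SVP, 7.0 kcal/mol, to ωB97M-V/def2-TZVP, 10.9 kcal/mol. For that change the class's median is +4.9 kcal/mol over 1,453 steps computed alike; eight of ten lie between +3.8 kcal/mol and +5.7 kcal/mol; this step lies inside that span. For a next step of this class computed alike: add the class's median to the barrier at B3LYP-D3(BJ)/def2-SVP and allow for 1.1 kcal/mol: so near the sum came to the barrier at ωB97M-V/def2-TZVP in eight of ten or more of these steps. This step's own sum, 11.9 kcal/mol, misses its barrier at ωB97M-V/def2-TZVP by 1.0 kcal/mol: within the allowance.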